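Look at what sits on the reacting atoms in `[CH2:3]=[NH+:2][CH2-:4].CO[C:5](C)=[CH2:1]>>CO[C@:5]1(C)[CH2:4][NH:2][CH2:3][CH2:1]1`. The step drawn here, read from left to right, is a 1,3-dipolar cycloaddition of an azomethine ylide to an alkene. The ylide is a chain of three atoms: N2 in the middle carries one hydrogen and the formal plus charge, C3 is a methylene joined to it by a double bond, and C4 is a methylene with the formal minus charge. The alkene has two unlike ends: C1 is a methylene, and C5 carries a methoxy group and a methyl group. Two bonds form, C3-C1 and C4-C5. C3-N2 drops to a single bond, and C1-C5 drops to a single bond. The product is a neutral five-membered ring containing nitrogen, and C5 there is a stereocentre, drawn as one enantiomer. At the saddle point the reacting atoms form a ring of five atoms, and the arrangement is exo, with the methyl group on C5 as reference. All barriers rest on electronic energies from B3LYP-D3(BJ)/def2-SVP; nothing was optimised in a solvent model: the gas-phase geometries are kept, and the energy in such a model is computed on them as they are; as its zero a barrier has the separated molecules. This step's barrier is 5.5 kcal/mol in the gas phase and 6.5 kcal/mol in a conductor-like polarizable continuum model of toluene; that makes a shift of +1.0 kcal/mol. Looking at all 112 counted steps of this class, eight of ten shifts lie from +1.0 kcal/mol to +1.9 kcal/mol, around a median of +1.3 kcal/mol; this step is one of the counted; it lies at the lower edge of that span. As for a further step of this class, its barrier in the gas phase plus 1.3 kcal/mol stands for the one in the conductor-like model of toluene, in most cases within 0.6 kcal/mol, the farthest that the span runs from its median; what the margin covers is the shift's spread among the counted steps, not a model's error. On the present step 5.5 kcal/mol plus 1.3 kcal/mol comes out at 6.8 kcal/mol; computed in the conductor-like model of toluene, the barrier is 6.5 kcal/mol; the gap, 0.3 kcal/mol, lies inside the margin; had nothing been added, 1.0 kcal/mol would lie between the two.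

How often such an estimate holds was counted on some computed cases of the class; for further cases it may hold less often.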